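The forecaster could see the structures, the bonds that change, the level and the medium. It could see no number of the calculation. I begin where it began, with the drawing.

`O=C[C@@]1(F)C[C@@H:1]2[C:3](=O)[O:4][C@H:9]1[CH:6]=[CH:8]2>>O=[C:3]=[O:4].O=C[C@@]1(F)C[CH:1]=[CH:8][CH:6]=[CH:9]1`

The step drawn here, read from left to right, is a retro-Diels-Alder loss of carbon dioxide from the bicyclic adduct of a 2-pyrone and an alkene.

I read the left side. C1 and C9 are the bridgeheads. C3 is the carbonyl carbon of the lactone bridge, and O4 is the ring oxygen of that bridge. C6 and C8 carry the alkene in the other bridge. The carbon bonded to C9 bears the fluorine and the formyl group. A methylene group joins that carbon to C1.

Now the right side. Two bonds break, C1-C3 and C9-O4. O4-C3 rises to a double bond, and carbon dioxide leaves. C1-C8 rises to a double bond. C6-C9 rises to a double bond. C8-C6 drops to a single bond. The ring remains as a diene, still carrying the fluorine and the formyl group. That settles the bookkeeping.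

I take the forecaster's reasoning next. The forecaster reasoned that C9-O4 would be the weaker link, an ester oxygen bond polarized by the carbonyl next to it. It thought partial positive character at C9 could spread into the neighbouring alkene. The forecaster expected C9-O4 to be the more advanced bond by fractional stretch. It pictured C1-C3 as the stronger bond. The forecaster reasoned that C1-C3 would start out longer, so it should show the larger absolute distance at the saddle point.

The barrier came next in its reasoning. The forecaster reasoned that opening the bridged lactone and gaining stable carbon dioxide would both help the step along. It thought the fluorine and the formyl group should nudge the barrier up slightly, since they would disfavor positive character at C9. The forecaster judged that this effect would be small. It expected a barrier in the low range for this step, and it committed to one figure.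

The last question was the place of the saddle point. The forecaster reasoned that the product diene would bring only a mild release of enthalpy. It concluded that the transition state should sit near the middle of the path.

Now I turn to the calculation, one bond at a time. I take the carbon-carbon bond to the carbonyl carbon. The calculation has C1-C3 at 1.53 Å at the reactant end of the path. Then comes C1-C3 at 1.80 Å at the transition state. The forecast of 2.25 Å for C1-C3 came out 0.45 Å too long.

Next, the carbon-oxygen bond. The optimised structure has C9-O4 at 1.44 Å at the reactant end of the path. Then comes C9-O4 at 2.14 Å at the transition state. The forecast of 2.05 Å for C9-O4 came out 0.09 Å too short, which counts as a hit.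

Lengths alone leave one question open. How far has each bond come? By bond order is meant the Wiberg bond order in the IAO basis, by charge the IAO charge, at B3LYP-D3(BJ)/def2-SVP. The bond order of C1-C3 at the transition state, 0.58, is larger than that of C9-O4, 0.29. C1-C3 stands at 38% of its change in bond order at the transition state. C9-O4 stands at 68% of its change in bond order. The two breaking bonds have made 53% of their change in bond order on average. On the place of this saddle point along the path, the blind forecast that the transition state would be central holds: this is a central transition state. Along the path C9-O4 changes before C1-C3, and the path runs in one stage.

I look at the rest of the ring system. Elsewhere I find a C1-C8 bond order of 1.27 at the transition state, a C6-C9 bond order of 1.42 and an O4-C3 bond order of 1.50. Then comes a C8-C6 bond order of 1.45.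

Energies remain. The level is ωB97M-V/def2-TZVP//B3LYP-D3(BJ)/def2-SVP in the gas phase, the energies are given in enthalpy and a barrier is counted from the minimum at the reactant end of the path, unless something else is named. The step as a whole carries a reaction energy of -10.3 kcal/mol between the minima at the two ends of the path, in enthalpy at ωB97M-V/def2-TZVP//B3LYP-D3(BJ)/def2-SVP in the gas phase. One height is still open, the climb to the saddle point. The calculation gives a barrier that comes to 37.3 kcal/mol above the minimum at the reactant end of the path, in enthalpy at ωB97M-V/def2-TZVP//B3LYP-D3(BJ)/def2-SVP in the gas phase. The blind forecast of 31.0 kcal/mol for the barrier in enthalpy above the minimum at the reactant end of the path at ωB97M-V/def2-TZVP//B3LYP-D3(BJ)/def2-SVP in the gas phase came out 6.3 kcal/mol too low.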